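Student: For `C[C:7](=O)[C@@:9]1(C)[CH:3]=[CH:8][C:6](Br)=[CH:5]1>>C[C:7](=O)[C@@H:3]1[C:9](C)=[CH:5][C:6](Br)=[CH:8]1`, how high is the barrier, and how much does that number depend on the level of theory?

Tutor: Start with the bonds. C7-C3 forms and C7-C9 breaks. The step drawn here, read from left to right, is a [1,5]-sigmatropic shift of an acyl group around a cyclopentadiene ring.

Now read the structures. The reactant is a five-membered carbon ring of C9, C3, C8, C6 and C5. C9 carries the methyl group and the acyl group, whose carbonyl carbon is C7. C3 bears a hydrogen, and the bromine stands on C6. In the product C7 is bound to C3, the ring neighbour of C9, and C9 keeps its methyl group. The ring double bonds change places as well. C3-C8 drops to a single bond and C6-C5 drops to a single bond, while C9-C5 rises to a double bond and C8-C6 rises to a double bond.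

The saddle point of this step and the minima on both sides were optimised at B3LYP-D3(BJ)/def2-SVP, and every other level in this answer is a single point on those geometries. Two questions are open. What does a single point at B3LYP-D3(BJ)/6-31G(d) do to the barrier? What does one at ωB97X-D/def2-TZVP do? Here the level is B3LYP-D3(BJ)/def2-SVP in the gas phase, energies are told in electronic energy and a barrier is measured from the reactant at its lowest located minimum, save where something else is named.

Begin with the level that keeps the functional and exchanges the basis set. In electronic energy in the gas phase, the change from B3LYP-D3(BJ)/def2-SVP to B3LYP-D3(BJ)/6-31G(d)//B3LYP-D3(BJ)/def2-SVP moves the barrier, counted from the reactant at its lowest located minimum, by 0.2 kcal/mol: the two values count as about the same.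

Now take the level that exchanges both functional and basis set. In electronic energy in the gas phase, the change from B3LYP-D3(BJ)/def2-SVP to ωB97X-D/def2-TZVP//B3LYP-D3(BJ)/def2-SVP raises the barrier, counted from the reactant at its lowest located minimum, by 2.4 kcal/mol.

And the barriers themselves, level by level? With the saddle point and the minima on both sides kept as optimised at B3LYP-D3(BJ)/def2-SVP, the barrier in electronic energy above the reactant at its lowest located minimum in the gas phase comes to 18.7 kcal/mol at B3LYP-D3(BJ)/def2-SVP, 18.9 kcal/mol at B3LYP-D3(BJ)/6-31G(d) and 21.1 kcal/mol at ωB97X-D/def2-TZVP.

How does the product stand against the reactant? Keeping the same order of levels, the calculation gives a -3.0 kcal/mol reaction energy at B3LYP-D3(BJ)/def2-SVP in the gas phase, in electronic energy, between the reactant and the product, each at its lowest located minimum. Next stands a -3.2 kcal/mol reaction energy at B3LYP-D3(BJ)/6-31G(d)//B3LYP-D3(BJ)/def2-SVP in the gas phase, in electronic energy, between the reactant and the product, each at its lowest located minimum. Then comes a -3.3 kcal/mol reaction energy at ωB97X-D/def2-TZVP//B3LYP-D3(BJ)/def2-SVP in the gas phase, in electronic energy, between the reactant and the product, each at its lowest located minimum.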